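`C[N+:6](=[CH2:7])[N-:5]C(=O)c1ccccc1.C[C:3]#[CH:9]`

Let us start with what stands on the board. The dipole is `C[N+:6](=[CH2:7])[N-:5]C(=O)c1ccccc1`: N6 carries a methyl group and a double bond to the methylene carbon C7, and N5 carries the benzoyl group and the formal negative charge. Its partner is a terminal alkyne, with a hydrogen on C9 and one group on C3. We take two such alkynes, `C[C:3]#[CH:9]` and `CS[C:3]#[CH:9]`. Drawn out, the methyl member is `C[N+:6](=[CH2:7])[N-:5]C(=O)c1ccccc1.C[C:3]#[CH:9]>>C[N:6]1[CH2:7][CH:9]=[C:3](C)[N:5]1C(=O)c1ccccc1` and the methylthio member is `C[N+:6](=[CH2:7])[N-:5]C(=O)c1ccccc1.CS[C:3]#[CH:9]>>CS[C:3]1=[CH:9][CH2:7][N:6](C)[N:5]1C(=O)c1ccccc1`. Reading across the arrow, C7-C9 forms and N5-C3 forms. C7-N6 drops to a single bond, and C3-C9 drops from a triple to a double bond. Both products, `CC1=CCN(C)N1C(=O)c1ccccc1` and `CSC1=CCN(C)N1C(=O)c1ccccc1`, hold a five-membered ring.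

What have we changed? The group on C3, methyl in the one alkyne and methylthio in the other. The varied group sits directly on C3, a reacting atom, and everything else in the two drawings is identical.

What would one expect before any calculation? The forecaster reasoned that the benzoyl group on N5 would make the dipole the electron-poor partner. It expected the alkyne to be best served by a group that raises its occupied orbitals and stabilises a cationic site at C3. In the forecaster's view a methyl group would do this only weakly. The forecaster argued that the sulfur lone pair should conjugate with the alkyne and push electron density toward C9. It reasoned that sulfur would also delocalise the developing positive charge at C3. The forecaster judged that the electronic effect would decide the matter. The forecaster expected the methylthio alkyne to have the lower barrier by a clear margin.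

The setting, unless another is named: electronic energy, ωB97M-V/def2-TZVP//B3LYP-D3(BJ)/def2-SVP, the gas phase, with a barrier measured from the separated molecules. The blind forecast that the methylthio member would have the lower barrier holds: the barrier in electronic energy above the separated molecules at ωB97M-V/def2-TZVP//B3LYP-D3(BJ)/def2-SVP in the gas phase for the methylthio member, 10.7 kcal/mol, is lower than that for the methyl member, 13.7 kcal/mol. On the size of the effect, the blind forecast of 2.5 kcal/mol for the gap by which the methylthio member would lie below the other, both barriers taken in electronic energy above the separated molecules at ωB97M-V/def2-TZVP//B3LYP-D3(BJ)/def2-SVP in the gas phase, came out 0.5 kcal/mol too small, which counts as a hit. Between the two members, the barrier in electronic energy above the separated molecules at ωB97M-V/def2-TZVP//B3LYP-D3(BJ)/def2-SVP in the gas phase of the methylthio member lies 3.0 kcal/mol below that of the methyl member.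

Let us now look at each transition state in turn and take the bonds one at a time. By bond order is meant the Wiberg bond order in the IAO basis, at B3LYP-D3(BJ)/def2-SVP. The varied group stands on C3. The bond to ask about next is N5-C3, the one that C3 takes up. In the calculation, the share of its change in bond order that N5-C3 has made at the transition state of the methyl member, 18%, is larger than that at the transition state of the methylthio member, 11%.

Now the other end of the dipole, where the methylene carbon C7 meets the terminal carbon C9. The two members are about the same in the mean share of their change in bond order that the two forming bonds have made and the share of its change in bond order that C7-C9 has made, all at the transition state. Within each member we can set the two forming bonds against each other. At the transition state of the methyl member, C7-C9 is further along than N5-C3, and C7-C9 is further along than N5-C3 at the transition state of the methylthio member.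

How evenly do the two bonds change at the saddle point? The synchronicity at the transition state of the methyl member, 0.67, is larger than that at the transition state of the methylthio member, 0.48. And where on the path does the saddle point stand? The transition state is early in both members.

Where does the step end, once the ring is closed? The reaction energy in electronic energy between the separate, relaxed molecules of the two sides at ωB97M-V/def2-TZVP//B3LYP-D3(BJ)/def2-SVP in the gas phase for the methyl member, -58.8 kcal/mol, is lower than that for the methylthio member, -57.2 kcal/mol. We end on a second pair of barriers: the barrier in electronic energy above the separated molecules at B3LYP-D3(BJ)/def2-SVP in the gas phase for the methylthio member, 3.6 kcal/mol, is lower than that for the methyl member, 8.3 kcal/mol.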